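How high is the barrier when this ring leaves its chair? Turn to the drawing.

`C1C[C@H](N(CCCCN)[CH2:6][C@@H:5]2[NH:4][CH2:8][CH2:9][NH:7][CH2:1]2)c2ncccc2C1`

The moving part is the ring C5-C1-N7-C9-C8-N4. No bond forms or breaks: this is a piperazine ring leaving its chair. Walk around it and you find H4 on N4, H7 on N7, and C6 on C5, a methylene that leads to a tertiary amine carrying an aminobutyl chain and a fused pyridine ring system. Both energies and geometries were obtained with OrbMol v2, a neural network potential. In the chair, C6 on C5 is equatorial, H7 on N7 is equatorial and H4 on N4 is equatorial. A chair lies at the start and a twist-boat at the end.

The forecaster saw a staggered start free of crowding, where every distortion of the ring had to cost energy. The two ring nitrogens carried only hydrogen, and the forecaster judged that they could invert and flatten cheaply, sparing some of the eclipsing an all-carbon ring suffers. The carbon–carbon segments C5-C1 and C9-C8 still had to pass through near-eclipsed geometries, and this pointed to a half-chair-like crossing. The substituent on C5 looked able to sit pseudo-equatorial in the twist-boat, at the price of a modest penalty from gauche contacts with H4 and the ring. The side chain offered three nitrogens as acceptors for hydrogen bonds from the ring nitrogen hydrogens, yet N4 already sat near the tertiary amine in the chair, and the forecaster allowed the twist-boat little net gain from such contacts. The forecast closed with the twist-boat clearly above the chair and the barrier somewhat above that end point.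

How high, then, did the calculation put it? Counting starts at the starting minimum, with gas-phase electronic energy, where nothing else is named. The path crosses a saddle point 9.4 kcal/mol above the start in electronic energy. The path began from one initial conformer. Add the thermal terms and you get a free energy barrier of 9.9 kcal/mol at 298 K (Grimme's treatment of low modes). On the barrier in electronic energy the forecaster gave 10.5 kcal/mol, which is 1.1 kcal/mol too high.

What about the end of the step? Counted from the start, the final form is 6.1 kcal/mol higher in electronic energy. For the end minus the start in electronic energy the guess came to 6.0 kcal/mol, 0.1 kcal/mol too low. You pay 3.3 kcal/mol in electronic energy for the reverse step. The free energy of the step at 298 K comes to 6.3 kcal/mol. The step stops short of the other chair, which was not computed.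

What does the ring look like at the crest? The ring's puckering amplitude reads 0.59 Å at the saddle, against 0.60 Å in the chair and 0.76 Å in the twist-boat. Now look at the nitrogens. At the transition state the sum of the three bond angles at N4 comes to 340°; it is about 330° in the chair and about 330° in the twist-boat. In the chair the angle sum at N7 is about 330°, at the transition state 327°, in the twist-boat about 335°. The potential was built to copy ωB97M-V in def2-TZVPD.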